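I start with the drawing: `C[C:8]1=[CH:4][CH:2]=[CH:6]C1.C1COC([CH:9]=[O:5])O1>>C[C@:8]12C[C@H:6]([CH:2]=[CH:4]1)[O:5][C@H:9]2C1OCCO1`. A methyl group sits on C8, one end of the diene. C6 is the other end, and a ring methylene links the two, so the four diene carbons close a five-membered ring. C9 is an aldehyde carbon. It carries O5, one hydrogen and a ring carbon with two oxygens on it. That carbon belongs to a five-membered ring of its own. As drawn, from left to right, this step is a hetero-Diels-Alder reaction of a diene with a heterodienophile. I commit to the bonds. Two bonds form, C8-C9 and C6-O5. C9-O5 drops to a single bond. C8-C4 and C2-C6 drop to single bonds. C4-C2 gains double-bond character. The path in hand is the exo one, and the reacting atoms form a ring of six atoms at its transition state.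

What would a forecaster make of this? The forecaster thought a carbonyl with no catalyst would be a poor partner for a diene. The forecaster reasoned that the two oxygens next to C9 would pull electron density away inductively and make the carbonyl a somewhat better acceptor than a plain aliphatic aldehyde. It judged the group to fall short of a true conjugating activator. It reasoned that the ring would hold the diene in its reactive shape and keep the barrier from being prohibitive. Trading a carbon-oxygen pi bond and a carbon-carbon pi bond for two sigma bonds should release energy. The forecaster thought the strong carbonyl pi bond, the bicyclic ether and the quaternary carbon at C8 would take back part of that gain. The net should be downhill, and it should stop short of an all-carbon case.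

Now I need an energy. Energies are given in electronic energy at ωB97M-V/def2-TZVP//B3LYP-D3(BJ)/def2-SVP in the gas phase and a barrier is counted from the separated molecules, unless something else is named. How high is the climb? The calculation finds a barrier of 15.8 kcal/mol in electronic energy above the separated molecules at ωB97M-V/def2-TZVP//B3LYP-D3(BJ)/def2-SVP in the gas phase. On the height of that climb, the blind forecast of 25.0 kcal/mol for the barrier in electronic energy above the separated molecules at ωB97M-V/def2-TZVP//B3LYP-D3(BJ)/def2-SVP in the gas phase came out 9.2 kcal/mol too high.

I walk on through the other kinds of energy for the same saddle point. The next rung is a barrier of 18.4 kcal/mol in electronic energy with zero-point energy above the separated molecules at ωB97M-V/def2-TZVP//B3LYP-D3(BJ)/def2-SVP in the gas phase. Then comes a barrier of 17.3 kcal/mol in enthalpy above the separated molecules at ωB97M-V/def2-TZVP//B3LYP-D3(BJ)/def2-SVP in the gas phase. The activation quantity that enters the rate expression comes next: the gap between the saddle point and the reactants in their standard state. I write down a barrier of 32.6 kcal/mol in free energy (harmonic, 1 atm) above the separated molecules at ωB97M-V/def2-TZVP//B3LYP-D3(BJ)/def2-SVP in the gas phase. The treatment of the low modes brings a barrier of 32.8 kcal/mol in free energy (low modes after Grimme, 1 atm) above the separated molecules at ωB97M-V/def2-TZVP//B3LYP-D3(BJ)/def2-SVP in the gas phase. The other standard state brings a barrier of 30.7 kcal/mol in free energy (harmonic, 1 M) above the separated molecules at ωB97M-V/def2-TZVP//B3LYP-D3(BJ)/def2-SVP in the gas phase. My final barrier is a barrier of 30.9 kcal/mol in free energy (low modes after Grimme, 1 M) above the separated molecules at ωB97M-V/def2-TZVP//B3LYP-D3(BJ)/def2-SVP in the gas phase.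

Where does the step lead? I note a -5.8 kcal/mol reaction energy in electronic energy between the minima at the two ends of the path at B3LYP-D3(BJ)/def2-SVP in the gas phase. I also note a -10.1 kcal/mol reaction energy in electronic energy between the minima at the two ends of the path at ωB97M-V/def2-TZVP//B3LYP-D3(BJ)/def2-SVP in the gas phase. The step ends on a -16.6 kcal/mol reaction energy in electronic energy between the separate, relaxed molecules of the two sides at ωB97M-V/def2-TZVP//B3LYP-D3(BJ)/def2-SVP in the gas phase. The blind forecast of -16.0 kcal/mol for the reaction energy in electronic energy between the separate, relaxed molecules of the two sides at ωB97M-V/def2-TZVP//B3LYP-D3(BJ)/def2-SVP in the gas phase came out 0.6 kcal/mol too high, which counts as a hit.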